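Look first at what sits on the reacting atoms of `C/[CH:3]=[CH:9]/[CH2:1][O:4]/[CH:6]=[CH:8]/Br`. C3 carries a methyl group and C8 carries a bromine. Each of these two carbons is one end of a double bond, C3 with C9 and C8 with C6, and both double bonds are drawn trans. Between them runs a short chain: C9 is joined to C1, C1 to O4 and O4 to C6. The oxygen is an ether link in the middle of the molecule.

What has to happen? The reaction you are following is `C/[CH:3]=[CH:9]/[CH2:1][O:4]/[CH:6]=[CH:8]/Br>>C[C@@H:3]([CH:9]=[CH2:1])[C@@H:8](Br)[CH:6]=[O:4]`. C8-C3 forms and O4-C1 breaks. C6-O4 rises to a double bond and C1-C9 rises to a double bond, while C8-C6 drops to a single bond and C9-C3 drops to a single bond. Count the atoms that take part: C3, C9, C1, O4, C6 and C8 make a ring of six atoms at the transition state.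

So where is the fork? Both paths make and break the same bonds, and they go by different names: one is the chair, the other the boat. The chair leads to `[CH2:1]=[CH:9][C@H:3](C)[C@@H:8](Br)[CH:6]=[O:4]` and the boat to `[CH2:1]=[CH:9][C@H:3](C)[C@H:8](Br)[CH:6]=[O:4]`. As drawn, the two products differ at C8.

What could one expect from the drawing alone? The forecaster reasoned that the trans double bonds would place the methyl group and the bromine in pseudoequatorial positions in a chair. It thought that a boat would force eclipsing of the C1-C9 and C6-O4 fragments. It thought that a boat would also bring the methyl group and the bromine close in space. The forecaster argued that an acyclic substrate would offer no ring constraint to help the boat. The forecaster expected that the chair path would have the lower barrier, and it guessed a definite figure for the gap.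

Unless something else is named, an energy here is an electronic energy at ωB97M-V/def2-TZVP on geometries from B3LYP-D3(BJ)/def2-SVP in the gas phase, and a barrier is counted from the reactant at its lowest located minimum. On the order of the two barriers, the blind forecast that the chair path would have the lower barrier holds: the barrier in electronic energy above the reactant at its lowest located minimum at ωB97M-V/def2-TZVP//B3LYP-D3(BJ)/def2-SVP in the gas phase on the boat path, 34.4 kcal/mol, is higher than that on the chair path, 29.6 kcal/mol. The blind forecast of 4.5 kcal/mol for the gap by which the chair path would lie below the other, both barriers taken in electronic energy above the reactant at its lowest located minimum at ωB97M-V/def2-TZVP//B3LYP-D3(BJ)/def2-SVP in the gas phase, came out 0.3 kcal/mol too small, which counts as a hit.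

Now the plain comparison of the two paths. The chair path is favoured over the boat path, of the paths computed, and the barrier in electronic energy above the reactant at its lowest located minimum at ωB97M-V/def2-TZVP//B3LYP-D3(BJ)/def2-SVP in the gas phase of the boat path lies 4.8 kcal/mol above that of the chair path.

What do you see at the two transition states? You need one convention for that. By bond order is meant the Wiberg bond order in the IAO basis, by charge the IAO charge, at B3LYP-D3(BJ)/def2-SVP. Start with the carbon-oxygen bond that breaks. The share of its change in bond order that O4-C1 has made at the boat transition state, 68%, is larger than that at the chair transition state, 60%. How does it stand against the bond that forms? At the chair transition state, O4-C1 is further along than C8-C3, and at the boat transition state, O4-C1 is further along than C8-C3. Where do the two saddle points sit on their paths? The transition state is central in both paths. What do they share beyond that? The two paths are about the same in the share of its change in bond order that C8-C3 has made, the charge on O4, the charge on C1 and the charge on C3, all at the transition state. Now look at C8, the carbon with the bromine, which shows a charge of -0.26 e on C8 at the chair transition state and a charge of -0.28 e on C8 at the boat transition state.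

And the two products? The reaction energy in electronic energy between the separate, relaxed molecules of the two sides at ωB97M-V/def2-TZVP//B3LYP-D3(BJ)/def2-SVP in the gas phase on the chair path, -18.0 kcal/mol, and that on the boat path, -17.6 kcal/mol, are about the same.

One last question: what do the barriers look like with the method that supplied the geometries? The barrier in electronic energy above the reactant at its lowest located minimum at B3LYP-D3(BJ)/def2-SVP in the gas phase on the boat path, 27.1 kcal/mol, is higher than that on the chair path, 23.9 kcal/mol.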